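The groups at the reacting atoms can be read off the drawing `[CH:7]#[N+:1][S-:3].C[CH:9]=[O:2]>>C[C@@H:9]1[S:3][N:1]=[CH:7][O:2]1`. As drawn, from left to right, this step is a 1,3-dipolar cycloaddition of a nitrile sulfide to a carbonyl group. On the left, the nitrile sulfide `[CH:7]#[N+:1][S-:3]` is a chain of three heavy atoms, with a triple bond C7-N1, a formal positive charge on N1 and a formal negative charge on S3. Its one substituent is the hydrogen on C7. The second molecule, acetaldehyde `C[CH:9]=[O:2]`, has its carbonyl group at C9 and O2, and C9 carries a methyl group and a hydrogen. On the right stands one molecule, `C[C@H:9]1[O:2][CH:7]=[N:1][S:3]1`, a five-membered ring with one sulfur, one nitrogen and one oxygen atom and with no formal charges. Two bonds are new: C7-O2 joins the end carbon of the nitrile sulfide to the carbonyl oxygen, and S3-C9 joins its sulfur to the carbonyl carbon. No link between two atoms is gone outright. O2-C9 drops to a single bond. C7-N1 is drawn double in the ring. C9 is a stereocentre in the product, drawn in one configuration. Throughout this class two molecules become one; both reaction energies are taken between the separate, relaxed molecules of the two sides, the reactant side's energy being taken off the product side's; a single level serves throughout, B3LYP-D3(BJ)/def2-SVP in the gas phase, for geometries and harmonic frequencies too. A correction of +5.4 kcal/mol leads from this step's reaction energy of -35.6 kcal/mol in electronic energy to -30.2 kcal/mol with zero-point energy. The correction is a change in zero-point energy, the energy that every vibration keeps even at absolute zero: where two molecules join, part of their translation and rotation turns into new vibrations, which add to the product side's zero-point energy. Over 22,029 computed steps of every class in which two molecules become one (up to 28 non-hydrogen atoms), the middle one of the corrections is +4.5 kcal/mol; four in five stay between +3.4 kcal/mol and +5.6 kcal/mol; where no class is known, add 4.5 kcal/mol to the electronic reaction energy and keep a margin of 1.1 kcal/mol. That count is mostly of cycloadditions, though, and a whole class of any kind can lie outside its margin. Narrowed to this class (63 counted steps) the median correction is +3.7 kcal/mol and four in five fall between +3.1 kcal/mol and +4.6 kcal/mol; this step lies over that range. The reaction energy with zero-point energy of a further step of this class is estimated by its electronic reaction energy plus 3.7 kcal/mol, the margin being 0.9 kcal/mol, that range's farthest reach from its median; both margins are on the correction between the two kinds of energy, neither on the level's own error. Here the rule by the count of molecules yields -31.1 kcal/mol and the calculation -30.2 kcal/mol: a gap of 0.9 kcal/mol, inside that rule's margin of 1.1 kcal/mol. With the class known, -35.6 kcal/mol plus 3.7 kcal/mol comes to -31.9 kcal/mol, which leaves 1.7 kcal/mol to the computed -30.2 kcal/mol, outside the class's margin of 0.9 kcal/mol; of the two the rule by the count of molecules lands nearer.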